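At the reactant end of the path stands `CC1=CC[C@@H]1[Si](C)(C)C`, a ring of four carbon atoms with every drawn bond in place. The labelled form of the step sets out what is at stake: `C[Si](C)(C)[C@@H:9]1[C:5](C)=[CH:7][CH2:3]1>>C[Si](C)(C)/[CH:9]=[C:5](/C)[CH:7]=[CH2:3]`. As drawn, from left to right, this step is an electrocyclic ring opening of a cyclobutene.

Reading round the ring, C9 carries the trimethylsilyl group and one hydrogen, C5 carries a methyl group and no hydrogen, C7 carries one hydrogen, and C3 is a methylene carbon that closes the ring back to C9. The ring's double bond joins C5 and C7; the other three ring bonds are drawn single. C9 is the one stereocentre of the reactant as drawn, and the silicon atom is attached to it directly. On the right of the arrow the ring is gone: the four labelled carbons form an open chain running from C9 through C5 and C7 to C3, the methyl group stays on C5, and the trimethylsilyl group stays on C9. The drawing therefore asks for one bond to break, C3-C9, and for none to form. C5-C9 rises to a double bond, C3-C7 rises to a double bond, and C7-C5 drops to a single bond.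

Three things stay open in the drawing: the height of the barrier, the position of the transition state, and the course of C3-C9. For all that comes, unless something else is named, barriers are counted from the minimum at the reactant end of the path and given in electronic energy, in the gas phase, at B3LYP-D3(BJ)/def2-SVP. Bond orders enter as well, and bond orders are Wiberg bond orders in the IAO basis and charges are IAO charges.

The bond to follow along the path is C3-C9, the one bond that the drawing breaks. How long is it on the climb, and what bond order does it keep there? 25% into the stretch of the path in which the bonds change, the electronic energy at B3LYP-D3(BJ)/def2-SVP in the gas phase stands at 28.2 kcal/mol above the minimum at the reactant end of the path; C3-C9 is 2.02 Å long (bond order 0.80).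

Where does the transition state lie? The transition state is reached at 42% of the stretch of the path in which the bonds change. How high does the path go at that point? The calculation gives a barrier of 33.5 kcal/mol above the minimum at the reactant end of the path, in electronic energy at B3LYP-D3(BJ)/def2-SVP in the gas phase. Beside it stands a barrier of 35.6 kcal/mol above the minimum at the reactant end of the path, in electronic energy at ωB97M-V/def2-TZVP//B3LYP-D3(BJ)/def2-SVP in the gas phase. How far has the bond change come there? Judged by how far the bond change has come at the transition state, 43% (under 40% early, over 60% late), the transition state is central; the per cent of the stretch says where it lies on the way, which is another measure. At what point of the stretch does C3-C9 reach half of its change? C3-C9 reaches half of its change at 46% of the stretch of the path in which the bonds change. Along the path the bonds change in one stage.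

Attention then returns to C3-C9, and to the atoms C3 and C9 that it joins. 49% into the stretch of the path in which the bonds change, the electronic energy at B3LYP-D3(BJ)/def2-SVP in the gas phase stands at 32.5 kcal/mol above the minimum at the reactant end of the path; C3-C9 is 2.27 Å long (bond order 0.47). The point at 49% of that stretch is not the path's end: its energy stands 37.8 kcal/mol above the minimum at the product end of the path. The step carries a reaction energy of -5.3 kcal/mol between the minima at the two ends of the path, in electronic energy at B3LYP-D3(BJ)/def2-SVP in the gas phase.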